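The forecaster could see the two drawn sides of the step, the bonds that change, and the method and medium of the calculation. It could see no energy, no length and no bond order. The reactant is `[H]/N=[C:1](\[NH2:5])[N:6]1[O:7][CH:4]1C`, a three-membered ring of N6, O7 and C4, with a methyl group on C4 and the carbon C1 attached to N6. C1 also carries an imine nitrogen and the amino nitrogen N5. The products are `C[CH:4]=[O:7]` and `N=[C:1]=[N:6][NH2:5]`.

What has to happen can be read from these drawings. C4-N6 breaks and N6-O7 breaks, so C4 and O7 leave as a pair. C1-N5 breaks and N6-N5 forms, so the amino group moves from C1 to the neighbouring nitrogen.

How high would the barrier be? The forecaster reasoned that N6 would be left short of electrons once the ring atoms had gone. It thought that the shift of the amino group would relieve this within the same step. The forecaster expected that the nitrogen lone pairs next to C1 could help only in part. It also expected the cleavage of three bonds alongside a shift of nitrogen to be demanding, whatever the products might give back.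

What would the saddle point look like? The forecaster expected the opening of the ring to run further than the migration. C1-N5 should then be stretched only in part from its value in the reactant. The forecaster thought that N6-N5 would still be long. It reasoned that the two nitrogens start on the same carbon and would need to close only a limited gap. Weighing an advanced ring opening against a delayed migration, the forecaster judged that the transition state would be central.

Now the geometry of the optimised saddle point, starting with the new bond. It has N6-N5 at 2.00 Å at the transition state, against N6-N5 at 1.40 Å at the product end of the path. The blind forecast of 1.80 Å for N6-N5 at the transition state is 0.20 Å shorter than the calculated value.

The bond that the amino group gives up comes next. The calculation starts from C1-N5 at 1.38 Å at the reactant end of the path and arrives at C1-N5 at 1.47 Å at the transition state. On this length, the forecast of 1.60 Å for C1-N5 is 0.13 Å longer than the calculated value and counts as a hit.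

The two ring bonds complete the geometry. In the computed structures there is C4-N6 at 1.44 Å at the reactant end of the path and N6-O7 at 1.46 Å. The saddle point shows C4-N6 at 2.02 Å at the transition state and N6-O7 at 2.08 Å.

How far has each bond come? A convention is needed here: the charges are IAO charges and the bond orders are of Wiberg's kind, in the IAO basis, at B3LYP-D3(BJ)/def2-SVP. For the ring, C4-N6 has made 68% of its change in bond order at the transition state, and N6-O7 has made 69% of its change in bond order. For the migration, N6-N5 has made 39% of its change in bond order, and C1-N5 has made 25% of its change in bond order. On average the four forming and breaking bonds stand at 50% of their change in bond order. As to the place of the saddle point, the blind forecast that the transition state would be central holds: the saddle point is central.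

How does the path run? The path runs in two stages through a single transition state, with no minimum between them. Along the path N6-O7 and C4-N6 change together, and along the path C1-N5 lags behind N6-N5.

The energy remains. Throughout, barriers are counted from the minimum at the reactant end of the path; unless something else is named they are given in electronic energy, in the gas phase, at ωB97M-V/def2-TZVP//B3LYP-D3(BJ)/def2-SVP. Between the two ends the calculation finds a reaction energy of -4.4 kcal/mol in electronic energy between the minima at the two ends of the path at ωB97M-V/def2-TZVP//B3LYP-D3(BJ)/def2-SVP in the gas phase. The climb to the saddle point comes out as a 45.8 kcal/mol barrier in electronic energy above the minimum at the reactant end of the path at ωB97M-V/def2-TZVP//B3LYP-D3(BJ)/def2-SVP in the gas phase. The blind forecast of 39.0 kcal/mol for the barrier in electronic energy above the minimum at the reactant end of the path at ωB97M-V/def2-TZVP//B3LYP-D3(BJ)/def2-SVP in the gas phase lies 6.8 kcal/mol under the calculated value.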